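How high is the barrier for this step, when one saddle point seems to come with several numbers?

Begin with the drawing: `CC[C:4](=O)[N:5](C)/[CH:7]=[N:3]/COC>>CC[C:4](=O)[N:3](COC)/[CH:7]=[N:5]/C`. On the left, the carbonyl carbon C4 carries an ethyl group and sits on N5. N5 also bears a methyl group and is joined to C7, and C7 is doubly bonded to N3, which bears the methoxymethyl group. On the right, C4 sits on N3, while N5 keeps only its methyl group and is doubly bonded to C7. Reading the two sides against each other, C4-N3 forms and C4-N5 breaks, N5-C7 rises to a double bond and C7-N3 drops to a single bond.

As drawn, from left to right, this step is a 1,3-shift of an acyl group between the two nitrogens of an amidine.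

What would one guess from the structures alone? One would expect the lone pair on N3 to attack C4 with C4-N5 lengthening. The forecaster pictured N5, C4, N3 and C7 closing into a ring at the saddle point. The forecaster judged that the lone pair on N3 would be a poor nucleophile. It reasoned that N5 would have to give up its amide conjugation. It thought that N3 would already stand near C4, so no large reorganisation would be needed.

For the overall energy change, the forecaster reasoned that the two sides would be near mirror images. It expected the two nitrogens to swap roles, with the carbonyl and the carbon-nitrogen double bond preserved. It thought that the methoxymethyl group would slightly weaken the donation of the amide nitrogen into the carbonyl. The forecaster concluded that the product would lie marginally uphill of the reactant.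

Now to your question. Let us fix the setting, unless another is named: electronic energy, ωB97M-V/def2-TZVP//B3LYP-D3(BJ)/def2-SVP, the gas phase, with a barrier measured from the reactant at its lowest located minimum. On that footing, the calculation arrives at a barrier of 38.6 kcal/mol above the reactant at its lowest located minimum, in electronic energy at ωB97M-V/def2-TZVP//B3LYP-D3(BJ)/def2-SVP in the gas phase. The blind forecast of 32.0 kcal/mol for the barrier in electronic energy above the reactant at its lowest located minimum at ωB97M-V/def2-TZVP//B3LYP-D3(BJ)/def2-SVP in the gas phase lies 6.6 kcal/mol under the calculated value.

Next, ask where the count begins. Counted from the end of the path itself, the same saddle point shows a barrier of 34.9 kcal/mol above the minimum at the reactant end of the path, in electronic energy at ωB97M-V/def2-TZVP//B3LYP-D3(BJ)/def2-SVP in the gas phase.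

Now change the level alone. One set of structures, the saddle point and the minima on both sides as optimised at B3LYP-D3(BJ)/def2-SVP, gives a barrier in electronic energy above the reactant at its lowest located minimum in the gas phase of 37.7 kcal/mol at B3LYP-D3(BJ)/def2-SVP, 41.2 kcal/mol at M06-2X/6-31G(d), 40.9 kcal/mol at M06-2X/def2-TZVP and 38.6 kcal/mol at ωB97M-V/def2-TZVP. Taken one at a time, set against B3LYP-D3(BJ)/def2-SVP, M06-2X/6-31G(d)//B3LYP-D3(BJ)/def2-SVP raises the barrier, counted from the reactant at its lowest located minimum, by 3.5 kcal/mol; both barriers are in electronic energy in the gas phase. Likewise, set against B3LYP-D3(BJ)/def2-SVP, M06-2X/def2-TZVP//B3LYP-D3(BJ)/def2-SVP raises the barrier, counted from the reactant at its lowest located minimum, by 3.2 kcal/mol; both barriers are in electronic energy in the gas phase.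

Solvent comes last. Here at B3LYP-D3(BJ)/def2-SVP, in electronic energy, a conductor-like polarizable continuum model of acetonitrile in place of the gas phase lowers the barrier, counted from the reactant at its lowest located minimum, by 1.4 kcal/mol, and at B3LYP-D3(BJ)/def2-SVP, in electronic energy, the SMD (solvation model based on density) continuum model of acetonitrile in place of the gas phase lowers the barrier, counted from the reactant at its lowest located minimum, by 1.4 kcal/mol. For the other solvent, at B3LYP-D3(BJ)/def2-SVP, in electronic energy, a conductor-like polarizable continuum model of toluene in place of the gas phase moves the barrier, counted from the reactant at its lowest located minimum, by 0.7 kcal/mol: the two values count as about the same, while at B3LYP-D3(BJ)/def2-SVP, in electronic energy, the SMD (solvation model based on density) continuum model of toluene in place of the gas phase lowers the barrier, counted from the reactant at its lowest located minimum, by 1.2 kcal/mol.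

Where does the step lead? The step ends with a reaction energy that comes to -1.7 kcal/mol between the minima at the two ends of the path, in electronic energy at ωB97M-V/def2-TZVP//B3LYP-D3(BJ)/def2-SVP in the gas phase. The calculation also returns a reaction energy that comes to -2.3 kcal/mol between the minima at the two ends of the path, in electronic energy at B3LYP-D3(BJ)/def2-SVP in the gas phase. It also arrives at a reaction energy that comes to 0.5 kcal/mol between the reactant and the product, each at its lowest located minimum, in electronic energy at ωB97M-V/def2-TZVP//B3LYP-D3(BJ)/def2-SVP in the gas phase. The blind forecast of 1.5 kcal/mol for the reaction energy in electronic energy between the reactant and the product, each at its lowest located minimum at ωB97M-V/def2-TZVP//B3LYP-D3(BJ)/def2-SVP in the gas phase lies 1.0 kcal/mol over the calculated value and counts as a hit.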